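Student: How does the carboxyl group get from one ring carbon to the other here, and how high is the climb?

Tutor: Start with what the drawing shows. The reactant `C[C:4]1([C:6](=O)O)C[CH:3]=[N:1][NH:8]1` is a ring of five atoms. C4 carries a methyl group and the carboxyl carbon C6, and it is bonded to N8, which bears a hydrogen. N8 is bonded to N1, and N1 is doubly bonded to C3, which bears a hydrogen. A methylene group links C3 back to C4. In the product `C[C-:4]1C[C@@H:3]([C:6](=O)O)[N:1]=[NH+:8]1` the carboxyl group sits on C3, C4 is drawn with a negative charge and N8 with a positive one. Two bonds must change as drawn: C4-C6 breaks, and C6-C3 forms. C4 and C3 are not bonded to each other, so the carboxyl carbon has to cross the ring.

Now for what one would expect from the structures alone. The forecaster reasoned that C6 would be partly bonded to both carbons at once in a bridged arrangement. It reasoned that the two changes would belong to one continuous motion through one saddle point. The forecaster thought that the break at the quaternary carbon would be the costly part and would begin first, with the new bond expected only as the carboxyl carbon swings over the ring. The forecaster argued that the product, with its separated charges and no surrounding medium to support them, should lie high above the neutral reactant. The forecaster inferred that the transition state would therefore come late. The forecaster concluded that the bridged geometry and the unfavourable product should make the barrier very high.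

To follow the path we need conventions. For the energies, energies are given in electronic energy at B3LYP-D3(BJ)/def2-SVP in the gas phase, unless something else is named, and a barrier is counted from the minimum at the reactant end of the path. For the bonding, the charges are IAO charges and the bond orders are of Wiberg's kind, in the IAO basis.

Look at where the carboxyl carbon stands between its two partners at the start of the stretch. There, 1% into the stretch of the path in which the bonds change, the electronic energy at B3LYP-D3(BJ)/def2-SVP in the gas phase stands at 16.9 kcal/mol above the minimum at the reactant end of the path; C6-C3 is 2.53 Å long (bond order 0.03), C4-C6 is 1.66 Å long (0.84).

Next, look at the same two distances near the middle of the stretch, where C6 hangs between both ring carbons. In the calculation, 51% into that stretch the energy stands at 50.5 kcal/mol; C6-C3 is 2.02 Å long (bond order 0.40), C4-C6 is 2.07 Å long (0.44).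

Where is the top? According to the calculation, the transition state comes at 56% of the stretch of the path in which the bonds change. On its position: the blind forecast that the transition state would be late does not hold: judged by how far the bond changes have come, the transition state is central.

Which of the two bonds moves when? The calculation locates the midpoint of each change: C4-C6 is half changed at 49% of the stretch of the path in which the bonds change, and C6-C3 is half changed at 55% of that stretch. On the sequence: the blind forecast that C4-C6 would change before C6-C3 along the path has the numbers leaning in its favour: they put C4-C6 ahead, though not by enough on every measure for a firm call. On the shape of the path: the forecast that the path would run in one stage holds: along the path the bonds change in one stage.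

Finally, the height you asked about. The calculation gives a barrier of 51.2 kcal/mol in electronic energy above the minimum at the reactant end of the path at B3LYP-D3(BJ)/def2-SVP in the gas phase. On the same geometries it also gives a barrier of 53.6 kcal/mol in electronic energy above the minimum at the reactant end of the path at ωB97M-V/def2-TZVP//B3LYP-D3(BJ)/def2-SVP in the gas phase. On the height: the blind forecast of 56.0 kcal/mol for the barrier in electronic energy above the minimum at the reactant end of the path at B3LYP-D3(BJ)/def2-SVP in the gas phase came out 4.8 kcal/mol too high.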